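In `CC(C)C[C:8]1=[C:5](Cl)[CH2:9][S:7](=O)(=O)[CH2:4]1` the five-membered ring holds the sulfonyl sulfur S7 with its two oxygens, flanked by the two methylene carbons C4 and C9. The ring double bond joins C8 and C5. C8 carries the isobutyl group and is bonded to C4, while C5 carries the chlorine and is bonded to C9. Neither substituent stands on an atom bonded to sulfur. The step as drawn is `CC(C)C[C:8]1=[C:5](Cl)[CH2:9][S:7](=O)(=O)[CH2:4]1>>CC(C)C[C:8]([C:5](Cl)=[CH2:9])=[CH2:4].O=[S:7]=O`. The step drawn here, read from left to right, is a cheletropic loss of sulfur dioxide from a 3-sulfolene to a diene. Read from the two sides, C9-S7 and C4-S7 break, C9-C5 and C8-C4 rise to double bonds, and C5-C8 drops to a single bond. Sulfur leaves with both oxygens, and the isobutyl group and the chlorine end up on the two inner carbons of the diene `C=C(Cl)C(=C)CC(C)C`.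

From these structures one would expect a demanding bond-breaking event. The forecaster reasoned that two strong carbon-sulfur bonds would be lost while only one extra pi bond and the conjugation of the diene would be gained. The forecaster thought that the more substituted double bonds and the chlorine would stabilise the forming diene somewhat. The forecaster judged that the same trade of bonds would make the loss of a free triatomic from a closed ring uphill on the electronic surface, and that the substituents would trim that penalty a little.

How high does the saddle point stand? Barriers are counted from the reactant at its lowest located minimum; unless something else is named they are given in electronic energy, in the gas phase, at ωB97M-V/def2-TZVP//B3LYP-D3(BJ)/def2-SVP. The calculation finds a 35.4 kcal/mol barrier in electronic energy above the reactant at its lowest located minimum at ωB97M-V/def2-TZVP//B3LYP-D3(BJ)/def2-SVP in the gas phase. The blind forecast of 34.0 kcal/mol for the barrier in electronic energy above the reactant at its lowest located minimum at ωB97M-V/def2-TZVP//B3LYP-D3(BJ)/def2-SVP in the gas phase lies 1.4 kcal/mol under the calculated value and counts as a hit.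

From where else can the count begin? The minimum at the reactant end of the path is a starting point of its own, and from it the climb amounts to a 34.9 kcal/mol barrier in electronic energy above the minimum at the reactant end of the path at ωB97M-V/def2-TZVP//B3LYP-D3(BJ)/def2-SVP in the gas phase.

What do other levels give on the same structures? Keeping the structures of the saddle point and of the minima on both sides as B3LYP-D3(BJ)/def2-SVP gave them, the barrier in electronic energy above the reactant at its lowest located minimum in the gas phase is 22.5 kcal/mol at B3LYP-D3(BJ)/def2-SVP, 33.5 kcal/mol at M06-2X/def2-TZVP, 34.3 kcal/mol at PBE0-D3(BJ)/def2-TZVP and 35.4 kcal/mol at ωB97M-V/def2-TZVP. Those figures can also be read as shifts. Set against B3LYP-D3(BJ)/def2-SVP, M06-2X/def2-TZVP//B3LYP-D3(BJ)/def2-SVP raises the barrier, counted from the reactant at its lowest located minimum, by 11.0 kcal/mol, both in electronic energy in the gas phase. Next, set against B3LYP-D3(BJ)/def2-SVP, PBE0-D3(BJ)/def2-TZVP//B3LYP-D3(BJ)/def2-SVP raises the barrier, counted from the reactant at its lowest located minimum, by 11.8 kcal/mol, both in electronic energy in the gas phase.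

Where does the step lead? The path ends with a reaction energy of 14.9 kcal/mol in electronic energy between the minima at the two ends of the path at ωB97M-V/def2-TZVP//B3LYP-D3(BJ)/def2-SVP in the gas phase. The same two minima show a reaction energy of 2.9 kcal/mol in electronic energy between the minima at the two ends of the path at B3LYP-D3(BJ)/def2-SVP in the gas phase. The separate molecules give a reaction energy of 19.0 kcal/mol in electronic energy between the separate, relaxed molecules of the two sides at ωB97M-V/def2-TZVP//B3LYP-D3(BJ)/def2-SVP in the gas phase. The blind forecast of 15.0 kcal/mol for the reaction energy in electronic energy between the separate, relaxed molecules of the two sides at ωB97M-V/def2-TZVP//B3LYP-D3(BJ)/def2-SVP in the gas phase lies 4.0 kcal/mol under the calculated value.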